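In `O=[N+]([O-])/[CH:4]=[CH:2]/[CH:1]=[CH2:7].N#C[C:5](C#N)=[CH2:6]>>N#C[C:5]1(C#N)[C@@H:4]([N+](=O)[O-])[CH:2]=[CH:1][CH2:7][CH2:6]1`, a nitro group sits on C4 and two cyano groups sit on C5. C4 is one end of a chain of four carbons that runs through C2 and C1 to C7, a methylene end, with double bonds at C2-C4 and C7-C1. In the second molecule, C5 is joined by a double bond to C6, which is also a methylene end. So the carbon bearing the nitro group meets the carbon bearing both cyano groups, and the two methylene ends meet each other. C4-C5 forms and C7-C6 forms. C1-C2 rises to a double bond. C7-C1 drops to a single bond, C2-C4 drops to a single bond, and C6-C5 drops to a single bond.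

As drawn, from left to right, this step is a Diels-Alder reaction.

The saddle point of this step and the minima on both sides were optimised at B3LYP-D3(BJ)/def2-SVP, and at that saddle point the reacting atoms form a ring of six atoms. The other levels named below are single points on those geometries. What energies belong to the level of the geometry itself? For this text, the level is B3LYP-D3(BJ)/def2-SVP in the gas phase, the energies are given in electronic energy and a barrier is counted from the separated molecules, unless something else is named. The calculation finds a barrier of 11.5 kcal/mol in electronic energy above the separated molecules at B3LYP-D3(BJ)/def2-SVP in the gas phase. The step as a whole has a reaction energy that comes to -38.7 kcal/mol in electronic energy between the separate, relaxed molecules of the two sides at B3LYP-D3(BJ)/def2-SVP in the gas phase.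

What comes out when the basis set is changed and the functional stays, at B3LYP-D3(BJ)/6-31G(d)? The step now has a barrier of 10.9 kcal/mol in electronic energy above the separated molecules at B3LYP-D3(BJ)/6-31G(d)//B3LYP-D3(BJ)/def2-SVP in the gas phase. Beside it stands a reaction energy that comes to -37.8 kcal/mol in electronic energy between the separate, relaxed molecules of the two sides at B3LYP-D3(BJ)/6-31G(d)//B3LYP-D3(BJ)/def2-SVP in the gas phase. How does this barrier stand against the reference? With B3LYP-D3(BJ)/def2-SVP as the reference, B3LYP-D3(BJ)/6-31G(d)//B3LYP-D3(BJ)/def2-SVP moves the barrier, counted from the separated molecules, by no more than 0.6 kcal/mol, in electronic energy in the gas phase: the two values count as about the same.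

The next basis set belongs to B3LYP-D3(BJ)/def2-TZVP. What are the two energies there? On those geometries the calculation yields a barrier of 15.2 kcal/mol in electronic energy above the separated molecules at B3LYP-D3(BJ)/def2-TZVP//B3LYP-D3(BJ)/def2-SVP in the gas phase. For the whole step it yields a reaction energy that comes to -30.6 kcal/mol in electronic energy between the separate, relaxed molecules of the two sides at B3LYP-D3(BJ)/def2-TZVP//B3LYP-D3(BJ)/def2-SVP in the gas phase. And the shift? With B3LYP-D3(BJ)/def2-SVP as the reference, B3LYP-D3(BJ)/def2-TZVP//B3LYP-D3(BJ)/def2-SVP gives a barrier, counted from the separated molecules, that is 3.7 kcal/mol higher, in electronic energy in the gas phase.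

Now the level B3LYP/6-31G(d), whose name carries no dispersion term. What does it give for the same step? Computed here is a barrier of 20.9 kcal/mol in electronic energy above the separated molecules at B3LYP/6-31G(d)//B3LYP-D3(BJ)/def2-SVP in the gas phase. The two sides of the step are separated by a reaction energy that comes to -27.4 kcal/mol in electronic energy between the separate, relaxed molecules of the two sides at B3LYP/6-31G(d)//B3LYP-D3(BJ)/def2-SVP in the gas phase. Where does that leave the barrier? With B3LYP-D3(BJ)/def2-SVP as the reference, B3LYP/6-31G(d)//B3LYP-D3(BJ)/def2-SVP gives a barrier, counted from the separated molecules, that is 9.4 kcal/mol higher, in electronic energy in the gas phase.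

One level remains, with a functional of another name and a basis set of another name: ωB97X-D/6-311+G(d,p). What does it give? On the same geometries the step has a barrier of 17.7 kcal/mol in electronic energy above the separated molecules at ωB97X-D/6-311+G(d,p)//B3LYP-D3(BJ)/def2-SVP in the gas phase. The step as a whole comes with a reaction energy that comes to -41.3 kcal/mol in electronic energy between the separate, relaxed molecules of the two sides at ωB97X-D/6-311+G(d,p)//B3LYP-D3(BJ)/def2-SVP in the gas phase. How far is this barrier from the reference? With B3LYP-D3(BJ)/def2-SVP as the reference, ωB97X-D/6-311+G(d,p)//B3LYP-D3(BJ)/def2-SVP gives a barrier, counted from the separated molecules, that is 6.2 kcal/mol higher, in electronic energy in the gas phase.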